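Start with the alkyne as drawn. In `C[C:8]#[C:9]c1ncco1` the triple bond C8-C9 carries a methyl group on C8 and an oxazol-2-yl ring on C9. In `C[C:8]#[C:9]c1ccoc1` the methyl group stays on C8, and a 3-furyl ring stands on C9 in place of the oxazole. The other reactant, `[CH2:6]=[N+:7]([CH2-:3])C`, is the same in both reactions: N7 bears a methyl group and the two carbon ends C3 and C6. Drawn out for the oxazole, the reaction is `C[N+:7](=[CH2:6])[CH2-:3].C[C:8]#[C:9]c1ncco1>>C[N:7]1[CH2:6][C:8](C)=[C:9](c2ncco2)[CH2:3]1`. C3 joins C9 and C6 joins C8, so two bonds form and a five-membered ring closes. The one change therefore sits directly on C9, an atom that takes a new bond, and right next to C8, the other such atom.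

The forecaster reasoned that the barrier should depend on the empty orbital of the triple bond, fed by a high-lying filled orbital of the other reactant. It thought the 3-furyl ring would be a mild donor that would do little for the alkyne. It judged that the oxazol-2-yl ring would act as an acceptor and bring that empty orbital down. The forecaster expected the oxazol-2-yl member to have the lower barrier, and it guessed a figure for the gap.

The level is ωB97M-V/def2-TZVP//B3LYP-D3(BJ)/def2-SVP in the gas phase, the energies are given in electronic energy and a barrier is counted from the complex of the two partners, unless something else is named. The blind forecast that the oxazol-2-yl member would have the lower barrier holds: the barrier in electronic energy above the complex of the two partners at ωB97M-V/def2-TZVP//B3LYP-D3(BJ)/def2-SVP in the gas phase for the oxazol-2-yl member, 4.4 kcal/mol, is lower than that for the 3-furyl member, 6.7 kcal/mol. As to the size of the gap, the blind forecast of 2.5 kcal/mol for the gap by which the oxazol-2-yl member would lie below the other, both barriers taken in electronic energy above the complex of the two partners at ωB97M-V/def2-TZVP//B3LYP-D3(BJ)/def2-SVP in the gas phase, came out 0.2 kcal/mol too large, which counts as a hit. Side by side, the barrier in electronic energy above the complex of the two partners at ωB97M-V/def2-TZVP//B3LYP-D3(BJ)/def2-SVP in the gas phase of the oxazol-2-yl member lies 2.3 kcal/mol below that of the 3-furyl member.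

Now the transition states. The bonds to ask about are C3-C9, on the carbon that carries the ring, and then C6-C8, on its neighbour. By bond order is meant the Wiberg bond order in the IAO basis, at B3LYP-D3(BJ)/def2-SVP. The transition state is early in both members. For the two new bonds, the two members are about the same in the mean share of their change in bond order that the two forming bonds have made, the share of its change in bond order that C6-C8 has made and the share of its change in bond order that C3-C9 has made, all at the transition state. At the transition state of the 3-furyl member, C6-C8 and C3-C9 are about equally far along.

How evenly do the two bonds change in each member? The synchronicity at the transition state of the 3-furyl member, 0.89, is larger than that at the transition state of the oxazol-2-yl member, 0.77.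

Where does the step end? The reaction energy in electronic energy between the minima at the two ends of the path at ωB97M-V/def2-TZVP//B3LYP-D3(BJ)/def2-SVP in the gas phase for the 3-furyl member, -81.0 kcal/mol, is higher than that for the oxazol-2-yl member, -84.8 kcal/mol.

One last look at the barriers, with the geometry's own method. The oxazol-2-yl member has a 3.7 kcal/mol barrier in electronic energy above the complex of the two partners at B3LYP-D3(BJ)/def2-SVP in the gas phase for the oxazol-2-yl member. The 3-furyl member comes to a 5.8 kcal/mol barrier in electronic energy above the complex of the two partners at B3LYP-D3(BJ)/def2-SVP in the gas phase for the 3-furyl member.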